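`C[C:1](C)=[O+:4][O-:9].[OH2:6]>>C[C:1](C)([O:4][OH:9])[OH:6]`

`C[C:1](C)=[O+:4][O-:9].CC(C)[OH:6]>>CC(C)[O:6][C:1](C)(C)[O:4][OH:9]`

The pair shown is made of two reactions of a single class: each time, from left to right as drawn, an addition of the O-H bond of a single water or alcohol molecule across a carbonyl oxide, computed in the gas phase.

The single change between the two reactions is the group on O6: a hydrogen atom in the hydrogen member, an isopropyl group in the isopropyl member. The left-hand side of each reaction holds two separate molecules. One is the carbonyl oxide, in which C1 has a double bond to O4, and O4, with a formal positive charge, is joined to O9, with a formal negative charge. The other is the partner, water for the hydrogen member and isopropyl alcohol for the isopropyl member, with H6 on O6. The right-hand side of each reaction holds one uncharged molecule. Its new bonds are C1-O6 and O9-H6; O6-H6 is gone, and C1-O4 drops to a single bond. The changed group stands on O6, an atom whose bonds change: next to H6 on the left-hand side, next to C1 on the right-hand side.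

Which member has the lower, that is the more negative, reaction energy is said only for differences above 1.0 kcal/mol; the four numbers rest on the structures optimised in the gas phase; the level B3LYP-D3(BJ)/def2-SVP and electronic energy are common to the four reaction energies; one definition serves both members: right-hand side less left-hand side, taken between the separate, relaxed molecules of the two sides. For the reaction energy in the gas phase the calculation returns -44.1 kcal/mol for the hydrogen member and -42.3 kcal/mol for the isopropyl member; the hydrogen member's reaction energy is the lower of the two, by 1.8 kcal/mol. In a conductor-like polarizable continuum model of acetonitrile the hydrogen member shows a reaction energy of -36.5 kcal/mol, the isopropyl member one of -34.9 kcal/mol; the two differ by 1.6 kcal/mol, with the hydrogen member the lower. The isopropyl member's reaction energy less the hydrogen member's equals the energy of an exchange on paper, in which the isopropyl member's reaction runs forwards and the hydrogen member's backwards. The step from the gas phase to the conductor-like model of acetonitrile changes the reaction energy of the hydrogen member by +7.6 kcal/mol and that of the isopropyl member by +7.4 kcal/mol: the difference goes from +1.8 kcal/mol to +1.6 kcal/mol, a change of 0.2 kcal/mol. From 119 reactions of this class 156 pairs were formed and counted: the median shift of a reaction energy is 6.6 kcal/mol in size, the median change of a difference 0.6 kcal/mol; eight in ten differences change by 1.5 kcal/mol or less; for the 99 pairs that can be ranked in the gas phase, the ranking in the conductor-like model of acetonitrile is the same in 91, reversed in none and too close to call in 8; this pair is one of the pairs counted for the class. On a further pair from this class, the difference in the gas phase is kept as the estimate in the conductor-like model of acetonitrile, with 1.5 kcal/mol either way covering eight cases out of ten; of the 99 ranked pairs the ranking survives in 91; single reaction energies are shifted at least twice as much, 6.6 kcal/mol against 0.6 kcal/mol in the median; the accuracy of the continuum model is not what these counts test. The rule, applied to this pair, misses by 0.2 kcal/mol, within the 1.5 kcal/mol allowed; and the hydrogen member keeps the lower reaction energy from the gas phase to the conductor-like model of acetonitrile.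

How often such an estimate holds was counted on some computed cases of the class; for further cases it may hold less often.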